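`FC(F)(F)[C:8]1=[CH:1][C@H:7](Oc2ccccc2)[O:9]1`

A trifluoromethyl group sits on the ring carbon C8, a phenoxy group sits on the ring carbon C7, and the ring oxygen O9 is bonded to both of these carbons; C1 carries one hydrogen. The step as drawn is `FC(F)(F)[C:8]1=[CH:1][C@H:7](Oc2ccccc2)[O:9]1>>FC(F)(F)[C:8](/[CH:1]=[CH:7]/Oc1ccccc1)=[O:9]`. As drawn, from left to right, this step is a four-electron ring opening of a 2H-oxete.

The reactant, `FC(F)(F)[C:8]1=[CH:1][C@H:7](Oc2ccccc2)[O:9]1`, is a neutral molecule with a four-membered ring of three carbons and one oxygen. That ring holds one carbon-carbon double bond, and the ring carbon bearing the phenoxy group is a stereocentre, drawn with one defined configuration. The product, `[O:9]=[C:8](/[CH:1]=[CH:7]/Oc1ccccc1)C(F)(F)F`, is a neutral open chain and an isomer of the reactant: a trifluoromethyl ketone with a carbon-carbon double bond next to its carbonyl group, and the other end of that double bond carries the phenoxy group. The bond O9-C7 breaks, and this opens the ring. Between atoms that stand unbonded in the reactant, no new bond appears. C8-C1 drops to a single bond. C1-C7 rises to a double bond. O9-C8 rises to a double bond, which makes O9 the carbonyl oxygen of the ketone. C7 carries two oxygens in the reactant, O9 and the phenoxy oxygen, and in the product it carries the phenoxy oxygen alone. The stereocentre at C7 is gone in the product, and the new double bond is drawn trans, with the phenoxy group and C8 on opposite sides of C1-C7.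

Geometries, harmonic frequencies and energies are all computed at B3LYP-D3(BJ)/def2-SVP in the gas phase; both reaction energies are taken between the reactant and the product, each at its lowest located minimum, the reactant side's energy being taken off the product side's; throughout this class one molecule becomes another. This step's reaction energy: -30.5 kcal/mol in electronic energy, -30.7 kcal/mol with zero-point energy; the correction is -0.2 kcal/mol. The correction is a change in zero-point energy, the energy that every vibration keeps even at absolute zero: as many molecules leave as entered, and what changes is how stiff the vibrations are. Whatever the class, over 14,077 computed steps in which one molecule becomes another, the largest with 26 non-hydrogen atoms, the correction has a median of 0.0 kcal/mol, and four in five lie between -0.9 kcal/mol and +1.8 kcal/mol; for a step whose class is not counted, that gives: the electronic reaction energy as it stands, margin 1.8 kcal/mol. The 319 steps counted for this class have their median correction at -0.5 kcal/mol, and four in five of the corrections lie between -0.9 kcal/mol and -0.2 kcal/mol; this step's own correction lies at the upper end of that range. For a further step of the class: take 0.5 kcal/mol off its electronic reaction energy to obtain the one with zero-point energy; margin 0.4 kcal/mol (how far that range reaches from its median); such a margin covers the correction alone and says nothing of how accurate either reaction energy is. Here the rule by the count of molecules leaves -30.5 kcal/mol as it stands, and the calculation gives -30.7 kcal/mol: a gap of 0.2 kcal/mol, inside that rule's margin of 1.8 kcal/mol. With the class's median instead, -30.5 kcal/mol less 0.5 kcal/mol makes -31.0 kcal/mol, 0.3 kcal/mol away from the computed -30.7 kcal/mol, inside the class's margin of 0.4 kcal/mol; the nearer estimate is the coarser one.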